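Twelve members lose the same two nitrogen atoms from the same ring: which quantity changes from member to member along with the barrier?

To ask that properly, one has to know what all twelve share. The ring drawn in `Brc1ccc([C@H]2C=CCN=N2)cc1` holds six atoms, four of carbon and two of nitrogen, with one double bond between the nitrogens and one between two of the carbons. The whole step, for the 4-bromophenyl member, is `Brc1ccc([C@H:2]2[CH:7]=[CH:3][CH2:9][N:6]=[N:4]2)cc1>>Brc1ccc(/[CH:2]=[CH:7]\[CH:3]=[CH2:9])cc1.[N:6]#[N:4]`. Reading the labels, C2-N4 breaks and C9-N6 breaks, and the nitrogen pair leaves as `N#N`. What remains is the diene `[CH2:9]=[CH:3]/[CH:7]=[CH:2]\c1ccc(Br)cc1`: C2-C7 rises to a double bond, C3-C9 rises to a double bond, and C7-C3 drops to a single bond. Every member has these same bond changes under the same labels.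

What differs? Just the group on C2, the carbon bound to N4 and to C7, which places that group directly on one of the two breaking bonds. C9, at the other breaking bond, carries two hydrogens in every reactant.

As drawn, the groups fall into three sets. The 4-bromophenyl, 3-cyanophenyl, 3-methoxyphenyl and 4-chlorophenyl members join C2 to a benzene ring, and the 4-pyridyl and 3-furyl members join it to a ring that holds nitrogen or oxygen. The acetoxymethyl, methoxymethyl, methyl, cyclopropyl and tert-butyl members join C2 to a saturated carbon. The tert-butoxycarbonyl member stands alone, with a carbonyl carbon on C2.

Does a set say anything about the climb? That needs numbers, and numbers need a convention. What follows is electronic energy at ωB97M-V/def2-TZVP on geometries from B3LYP-D3(BJ)/def2-SVP in the gas phase wherever nothing else is named, with each barrier counted from the reactant at its lowest located minimum.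

How high is the climb, then? The lowest barriers in electronic energy above the reactant at its lowest located minimum at ωB97M-V/def2-TZVP//B3LYP-D3(BJ)/def2-SVP in the gas phase in the series are about the same: 12.9 kcal/mol for the 3-furyl member, 13.0 kcal/mol for the 4-bromophenyl member, 13.0 kcal/mol for the 4-pyridyl member, 13.0 kcal/mol for the tert-butoxycarbonyl member, 13.1 kcal/mol for the 3-methoxyphenyl member, 13.1 kcal/mol for the 4-chlorophenyl member and 13.3 kcal/mol for the 3-cyanophenyl member. The highest barrier in electronic energy above the reactant at its lowest located minimum at ωB97M-V/def2-TZVP//B3LYP-D3(BJ)/def2-SVP in the gas phase in the series is 20.7 kcal/mol, for the tert-butyl member. The cyclopropyl group on C2 brings a barrier for the cyclopropyl member of 14.8 kcal/mol in electronic energy above the reactant at its lowest located minimum at ωB97M-V/def2-TZVP//B3LYP-D3(BJ)/def2-SVP in the gas phase. With a plain methyl group there, the calculation finds a barrier for the methyl member of 15.7 kcal/mol in electronic energy above the reactant at its lowest located minimum at ωB97M-V/def2-TZVP//B3LYP-D3(BJ)/def2-SVP in the gas phase. Two members carry an oxygen on a saturated carbon attached to C2, and the barrier in electronic energy above the reactant at its lowest located minimum at ωB97M-V/def2-TZVP//B3LYP-D3(BJ)/def2-SVP in the gas phase for the acetoxymethyl member, 16.6 kcal/mol, is lower than that for the methoxymethyl member, 19.5 kcal/mol. Across the twelve stands a range of 7.8 kcal/mol between the lowest and the highest value of the barrier in electronic energy above the reactant at its lowest located minimum at ωB97M-V/def2-TZVP//B3LYP-D3(BJ)/def2-SVP in the gas phase in the series.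

A set of barriers names no partner. Each candidate quantity needs its own test, one at a time.

Bond orders are Wiberg bond orders in the IAO basis and charges are IAO charges, at B3LYP-D3(BJ)/def2-SVP. How evenly do C2-N4 and C9-N6 give way in each member? In rising order of the synchronicity at the transition state: the tert-butoxycarbonyl member, 0.66; the 4-pyridyl member, 0.78, and the 3-cyanophenyl member, 0.79, and the 4-bromophenyl member, 0.80, and the 4-chlorophenyl member, 0.80, and the 3-furyl member, 0.82, and the 3-methoxyphenyl member, 0.82, about the same; the tert-butyl member, 0.89; the acetoxymethyl member, 0.96, and the methoxymethyl member, 0.97, and the cyclopropyl member, 0.98, and the methyl member, 0.98, about the same. Does either bond stand apart in the methyl member? C9-N6 and C2-N4 are about equally far along at the transition state of the methyl member.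

How far have the breaking bonds come at the saddle point? On average the two breaking bonds stand at 37% of their change in bond order at the transition state of the 4-bromophenyl member, and the transition state of the 4-bromophenyl member is early. On average the two breaking bonds stand at 44% of their change in bond order at the transition state of the tert-butyl member, and the transition state of the tert-butyl member is central.

One candidate remains, and it sits on the atom that bears the group. What charge does C2 carry at the transition state? In rising order of the charge on C2 at the transition state: the tert-butoxycarbonyl member, -0.17 e; the 3-cyanophenyl member, -0.11 e, and the 4-pyridyl member, -0.11 e, and the 3-furyl member, -0.10 e, and the 3-methoxyphenyl member, -0.10 e, and the 4-bromophenyl member, -0.10 e, and the 4-chlorophenyl member, -0.10 e, and the acetoxymethyl member, -0.09 e, and the methoxymethyl member, -0.09 e, about the same; the cyclopropyl member, -0.06 e, and the methyl member, -0.06 e, and the tert-butyl member, -0.06 e, about the same.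

Does that charge go along with the barrier?

Among the twelve members, in twenty-five of the twenty-eight pairs that differ in both, the lower barrier in electronic energy above the reactant at its lowest located minimum at ωB97M-V/def2-TZVP//B3LYP-D3(BJ)/def2-SVP in the gas phase goes with the more negative charge on C2 at the transition state, in the other three with the less negative; in fifteen further pairs the barrier differs though that charge does not.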